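Notes to self on one step, reading the drawing of `CC(C)[C:7](=[O:4])[SiH3:8]>>CC(C)[C:7][O:4][SiH3:8]` from the left. C7 is the carbonyl carbon: it has a double bond to O4, a single bond to Si8, and a single bond to the branching carbon of an isopropyl group. That branching carbon carries two methyl groups and one hydrogen. Si8 is the silicon of a silyl group, with three hydrogens, and its fourth bond goes to C7. O4 is a terminal oxygen with C7 as its one neighbour. The molecule is open-chain and neutral as drawn. As drawn, from left to right, this step is a 1,2-shift of silicon from carbon to oxygen in an acylsilane.

Now the bookkeeping at the three labelled atoms. Si8-C7 breaks. Si8-O4 forms. C7-O4 drops to a single bond. The isopropyl group and the three hydrogens on Si8 are drawn the same on both sides. Both sides carry the same atoms, so reactant and product are isomers, and neither structure has a ring. What is new in the product: O4 now bears two single bonds, one to C7 and one to Si8. C7 now bears two single bonds as drawn, to the isopropyl group and to O4, and carries no hydrogen and no formal charge, which makes it a neutral divalent carbene carbon. Si8 keeps four single bonds, with O4 as its one neighbour besides the three hydrogens.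

The geometries come from B3LYP-D3(BJ)/def2-SVP; the barriers, electronic energies in the gas phase, count from the reactant at its lowest located minimum. The barrier of this step: 36.0 kcal/mol at B3LYP/def2-SVP; 37.4 kcal/mol at B3LYP-D3(BJ)/def2-SVP; the move, +1.4 kcal/mol. That move has a median of +1.4 kcal/mol in its class (77 steps computed alike) and runs from +0.6 kcal/mol to +2.1 kcal/mol in eight of ten: this step lies inside that span. In eight of ten or more of these steps the class's median, added to the barrier at B3LYP/def2-SVP, gave the barrier at B3LYP-D3(BJ)/def2-SVP to within 0.8 kcal/mol: on a next step of the class computed alike allow for that much. For this step the sum is 37.4 kcal/mol and the barrier at B3LYP-D3(BJ)/def2-SVP 37.4 kcal/mol: 0.0 kcal/mol apart, within the allowance; taken as it is, the barrier at B3LYP/def2-SVP misses that at B3LYP-D3(BJ)/def2-SVP by 1.4 kcal/mol; this step is itself among the 77 steps counted.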